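What could the forecaster see? It had the drawn structures, the changing bonds, the level and the medium in front of it. Energies and lengths lay out of its sight. The step on the page is `C(C)([c:12]1[cH:6][c:1]([O:5][C:2](C)(C)[CH:3]=[CH2:9])[cH:10]c([C@@H]2CCCC=C2)[c:8]1O)(C)C>>C1[C@H](C=CCC1)C1=[CH:10][C:1]([C@H:6]([C:12](=[C:8]1O)C(C)(C)C)[CH2:9][CH:3]=[C:2](C)C)=[O:5]`.

Read the left side with care. O5 links the ring carbon C1 to C2, and C2 bears two methyl groups and a vinyl group made of C3 and C9. The ring carbon C6 bears a hydrogen and stands between C1 and C12, and C12 bears a tert-butyl group. Now read the right side. C9-C6 forms and C2-O5 breaks, O5-C1 turns into a double bond, C3-C2 becomes a double bond, and C9-C3 falls to a single bond.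

Read left to right, the step is the Claisen rearrangement of an allyl aryl ether.

What might one conclude from the drawing alone? The forecaster reasoned that the barrier would be set by the cost of turning the benzene ring into a cyclohexadienone. It reasoned that the two methyl groups on C2 would weaken the bond to O5 and that the allyl fragment could carry cationic or radical character. That should lower the barrier. The forecaster judged that the tert-butyl group on C12 would keep C9 at a distance from C6 and would add to the barrier. It concluded that the two effects would partly offset each other. The forecaster concluded that C2-O5 should be strongly stretched at the saddle point and that C9-C6 should be long there.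

A sceptic wants three things checked: the height of the climb, the stretch of one bond and the reach of the other. Before any height can mean something, its source must be clear.

The source of both energies and geometries is OrbMol v2, a neural network potential. Throughout, the zero is the reactant-side minimum, with gas-phase electronic energy.

How high, then? For this step the calculation returns a 34.2 kcal/mol barrier. The blind forecast of 32.0 kcal/mol for the barrier came out 2.2 kcal/mol too low. The barrier rests on one initial conformer.

And how does the product stand against the reactant? This step has a reaction energy of 8.7 kcal/mol, from the first minimum to the last.

Next comes the question of what each bond looks like at the saddle point. Wiberg bond orders stem from GFN2-xTB. Around the oxygen, the optimised structure shows O5-C1 with a bond order of 1.44 at the saddle, C1-C6 with a bond order of 1.18 and C1-C10 with a bond order of 1.19. In the allyl unit it has C3-C2 with a bond order of 1.41 and C9-C3 with a bond order of 1.47. Around C12 stand C12-C6 with a bond order of 1.26 and C8-C12 with a bond order of 1.48.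

What of the bond that breaks? The saddle point has C2-O5 with a bond order of 0.26. Its length needs two pictures. The reactant has C2-O5 at 1.45 Å at the path's reactant end. The saddle point has C2-O5 at 2.13 Å at the saddle point. The guess of 2.35 Å for C2-O5 lay 0.22 Å too long.

One bond remains to be examined, the one that forms. The saddle point has C9-C6 with a bond order of 0.34. The product has C9-C6 at 1.57 Å at the end of the path. The saddle point, for its part, has C9-C6 of length 2.16 Å at the transition state. The forecast of 2.55 Å for C9-C6 turned out 0.39 Å too long. The potential approximates ωB97M-V with def2-TZVPD. A correction fitted to DFT on similar steps lowered the energy of the saddle point by three tenths of a kcal/mol.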